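Bonds to make and break, read off `CO/[CH:8]=[CH:6]/[CH:9]=[CH2:3].C[C:1](C1CC1)=[S:7]>>CO[C@H:8]1[CH:6]=[CH:9][CH2:3][S:7][C@@:1]1(C)C1CC1`: C8-C1 forms and C3-S7 forms. C8-C6 drops to a single bond, C9-C3 drops to a single bond and C1-S7 drops to a single bond, and C6-C9 rises to a double bond. The chain C8, C6, C9, C3 closes with C1 and S7 into a ring of six atoms in the product. The step drawn here, read from left to right, is a hetero-Diels-Alder reaction of a diene with a thiocarbonyl compound. The methoxy group stands on C8, the methyl and cyclopropyl groups stand on C1, and C3 is a plain methylene end. At the transition state the reacting atoms form a ring of six atoms, and its shape is endo, with cyclopropyl as the reference group.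

Note to self: before quoting anything, pin down what the word barrier refers to. How high does the saddle point lie? From which starting point is that height counted? And what happens to the number when the level of theory changes?

One convention for these notes: unless the sentence names something else, read every energy as electronic energy at ωB97M-V/def2-TZVP on geometries from B3LYP-D3(BJ)/def2-SVP in the gas phase and every barrier as measured from the separated molecules. For this step the calculation finds a barrier of 16.1 kcal/mol in electronic energy above the separated molecules at ωB97M-V/def2-TZVP//B3LYP-D3(BJ)/def2-SVP in the gas phase.

The two partners also form a complex, and that minimum at the reactant end of the path is a starting point of its own. Seen from there, the same saddle point carries a barrier of 18.9 kcal/mol in electronic energy above the complex of the two partners at ωB97M-V/def2-TZVP//B3LYP-D3(BJ)/def2-SVP in the gas phase. How far apart do the two zeros lie at the level the geometries come from? Counted from the complex of the two partners the barrier in electronic energy at B3LYP-D3(BJ)/def2-SVP in the gas phase is 4.6 kcal/mol higher than counted from the separated molecules. The depth of the complex is no sharp number here: in a double-zeta basis close partners borrow each other's basis functions, and that lowers both the complex and the transition state by a few kcal/mol against the separated molecules.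

Now keep the structures fixed and change only the level of theory. What does the one saddle point give then? One set of structures, the saddle point and the minima on both sides as optimised at B3LYP-D3(BJ)/def2-SVP, gives a barrier in electronic energy above the separated molecules in the gas phase of 9.9 kcal/mol at B3LYP-D3(BJ)/def2-SVP, 14.0 kcal/mol at B3LYP-D3(BJ)/def2-TZVP, 13.2 kcal/mol at M06-2X/6-311+G(d,p), 17.9 kcal/mol at ωB97X-D/def2-TZVP and 16.1 kcal/mol at ωB97M-V/def2-TZVP. Next, the shifts against the level of the geometries, kept side by side with no ranking. Keeping the functional and changing the basis set, from B3LYP-D3(BJ)/def2-SVP to B3LYP-D3(BJ)/def2-TZVP//B3LYP-D3(BJ)/def2-SVP the barrier, counted from the separated molecules, rises by 4.1 kcal/mol; both barriers are in electronic energy in the gas phase. With a different functional and basis set, from B3LYP-D3(BJ)/def2-SVP to M06-2X/6-311+G(d,p)//B3LYP-D3(BJ)/def2-SVP the barrier, counted from the separated molecules, rises by 3.3 kcal/mol; both barriers are in electronic energy in the gas phase. For the last shift in these notes, from B3LYP-D3(BJ)/def2-SVP to ωB97X-D/def2-TZVP//B3LYP-D3(BJ)/def2-SVP the barrier, counted from the separated molecules, rises by 8.0 kcal/mol; both barriers are in electronic energy in the gas phase.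

One question remains: where does the step lead once the ring is closed? The step has a reaction energy that comes to -15.6 kcal/mol in electronic energy between the minima at the two ends of the path at B3LYP-D3(BJ)/def2-SVP in the gas phase. The path has a reaction energy that comes to -21.4 kcal/mol in electronic energy between the minima at the two ends of the path at ωB97M-V/def2-TZVP//B3LYP-D3(BJ)/def2-SVP in the gas phase.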